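The groups at the reacting atoms can be read directly from the drawing: `C[S@:8](=[O:2])[S:6][CH2:9]c1cccc(C#N)c1>>C[S:8][OH:2].N#Cc1cccc([CH:9]=[S:6])c1`. The step drawn here, read from left to right, is a syn elimination of a thiosulfinate over five centres, giving a thiocarbonyl compound and a sulfenic acid. In the thiosulfinate `C[S@:8](=[O:2])[S:6][CH2:9]c1cccc(C#N)c1`, S8 is a stereocentre with a defined configuration, and it carries a methyl group, O2 by a double bond, and S6. S6 links S8 to the methylene carbon C9. C9 bears H9, another hydrogen and a phenyl ring, and a cyano group stands meta to C9 on that ring. H9 passes from C9 to O2: H9-C9 breaks and H9-O2 forms. S6-S8 breaks as well. S8-O2 drops to a single bond, which leaves the sulfenic acid `C[S:8][OH:2]` with S8 between the methyl group and O2. C9-S6 rises to a double bond, which gives the thiocarbonyl compound `N#Cc1cccc([CH:9]=[S:6])c1`, with the cyano-bearing ring and one hydrogen on C9. At the saddle point, H9, O2, S8, S6 and C9 form a ring of five atoms. Each barrier stands above the reactant at its lowest located minimum; all barriers rest on electronic energies from B3LYP-D3(BJ)/def2-SVP; nothing was optimised in a solvent model: the gas-phase geometries are kept, and the energy in such a model is computed on them as they are. For this step the calculation gives a barrier of 15.4 kcal/mol in a conductor-like polarizable continuum model of acetonitrile and of 14.9 kcal/mol in the SMD (solvation model based on density) continuum model of acetonitrile; the shift with the change of model is -0.5 kcal/mol. Looking at all 89 counted steps of this class, the median shift of the barrier is -0.5 kcal/mol; eight of ten lie between -0.7 kcal/mol and -0.3 kcal/mol; this step is one of the counted; it lies within that span. Turning to a further step of this class, to get the barrier in the SMD model of acetonitrile, take 0.5 kcal/mol off the one in the conductor-like model of acetonitrile; the margin that goes with the estimate is 0.2 kcal/mol, the span's greatest distance from the median; what the margin covers is the shift's spread among the counted steps, not a model's error. Put to this step, the rule gives 15.4 kcal/mol less 0.5 kcal/mol, or 14.9 kcal/mol: to the tenth the barrier computed in the SMD model of acetonitrile; with nothing taken off the gap would be 0.5 kcal/mol. Oxidised sulfur needs a larger basis than def2-SVP. On the same geometries the more reliable ωB97M-V/def2-TZVP puts this step's gas-phase barrier 10.0 kcal/mol higher than B3LYP-D3(BJ)/def2-SVP does.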